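`C/[N+:9]([CH2-:7])=[CH:1]/[C:3](C)=O.CO[CH:6]=[CH2:5]>>CO[C@@H:6]1[CH2:7][N:9](C)[C@H:1]([C:3](C)=O)[CH2:5]1`

`C/[N+:9]([CH2-:7])=[CH:1]/[C:3](C)=O.O=[N+]([O-])[CH:6]=[CH2:5]>>C[N:9]1[CH2:7][C@H:6]([N+](=O)[O-])[CH2:5][C@@H:1]1[C:3](C)=O`

The pair shown is made of two reactions of a single class: from left to right as drawn, a 1,3-dipolar cycloaddition of an azomethine ylide to an alkene each time.

One swap separates the two: the methoxy member, drawn first, has a methoxy group on C6, and the nitro member, drawn second, has a nitro group there. Left-hand side, each time: two molecules. One is the azomethine ylide, with a methyl group and a formal positive charge on N9, a formal negative charge on C7 and an acetyl group on C1. The other is the alkene, with C5 as its bare methylene end and C6 as the carbon that bears the group. Right-hand side, each time: one molecule, a saturated five-membered ring with one nitrogen in it. New on the right: C1-C5 and C7-C6. C5-C6 drops to a single bond. The carbon-nitrogen double bond of the ylide is gone as well: N9 has three single bonds and no formal charge on the right, and C7 carries no charge either. Note for later: the swapped group sits directly on an atom whose bonds change. On the left that atom is the alkene carbon C6; on the right it is the ring carbon C6, bonded to both C5 and C7.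

For both members the reaction energy is taken between the separate, relaxed molecules of the two sides, right-hand side less left-hand side; the same structures, those optimised in the gas phase, are used in both media; reaction energies are ranked with their signs, the more negative being the lower, and not ranked at 1.0 kcal/mol or less apart; the reaction energies compared are electronic ones, from the single level B3LYP-D3(BJ)/def2-SVP.

For the reaction energy in the gas phase the calculation returns -48.5 kcal/mol for the methoxy member and -55.5 kcal/mol for the nitro member; the difference comes to 7.0 kcal/mol, and the lower value belongs to the nitro member.

The methoxy member has a reaction energy of -43.5 kcal/mol in a conductor-like polarizable continuum model of acetonitrile, the nitro member one of -50.7 kcal/mol; the difference comes to 7.2 kcal/mol, and the lower value belongs to the nitro member.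

On paper, the nitro member's reaction forwards and the methoxy member's backwards add up to an exchange, whose energy is the nitro member's reaction energy less the methoxy member's.

On going from the gas phase to the conductor-like model of acetonitrile the reaction energy of the methoxy member shifts by +5.0 kcal/mol, the one of the nitro member by +4.8 kcal/mol; the difference between the two changes by 0.2 kcal/mol, from -7.0 kcal/mol to -7.2 kcal/mol.

For 381 pairs from 354 reactions of the class, one reaction energy shifts by 4.3 kcal/mol and a pair's difference by 0.5 kcal/mol (median sizes); in eight pairs out of ten the difference changes by 1.0 kcal/mol at most; a lower member is named in the gas phase in 298 pairs; in the conductor-like model of acetonitrile that member stays lower in 280, gives way in none, and the call is too close in 18; this pair is part of that count.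

In the case of one more pair from this class, take the difference in the conductor-like model of acetonitrile to be its value in the gas phase: within 1.0 kcal/mol of that value eight times out of ten; of the 298 ranked pairs the ranking survives in 280; for a single reaction energy the median shift is 4.3 kcal/mol, two times the difference's 0.5 kcal/mol or more; whether the continuum model is right in itself, these counts do not say.

In this pair the difference changes by 0.2 kcal/mol, within the rule's 1.0 kcal/mol; in the gas phase as in the conductor-like model of acetonitrile, the lower reaction energy belongs to the nitro member.

How often such an estimate holds was counted on some computed cases of the class; for further cases it may hold less often.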